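Notes to self, starting at the reactant end, where the two partners are still two molecules and every bond is as drawn. One partner is `[CH:1]#[N+:9][NH-:2]`, a chain of three heavy atoms: C1 carries a hydrogen and is drawn with a triple bond to N9, N9 has the formal positive charge, and N2 is the terminal nitrogen with one hydrogen and the formal negative charge. The other is `CCO[C:6](C)=[CH2:4]`, an alkene whose methylene end is C4; C6 carries the methyl group and the ethoxy group. The product is `CCO[C@@:6]1(C)[NH:2][N:9]=[CH:1][CH2:4]1`, a ring of five atoms made of C1, N9, N2, C6 and C4.

Reading the two sides against each other gives the bookkeeping. C1-C4 forms and N2-C6 forms. C4-C6 drops to a single bond. C1-N9 is drawn triple at the start and double in the ring. The reacting atoms close a ring of five atoms at the transition state, so both ends of the three-atom chain have to find both ends of the alkene.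

Questions I want answered as I walk the path. Where do the atoms stand, and what is the energy, at the start of the stretch in which the bonds change? How high is the top, and where on that stretch does it lie? Do C1-C4 and N2-C6 change together or one after the other?

Two conventions, stated once. For anything about bonding, the bond orders are of Wiberg's kind, in the IAO basis and the charges are IAO charges. For energies, barriers are counted from the complex of the two partners; unless something else is named they are given in electronic energy, in the gas phase, at B3LYP-D3(BJ)/def2-SVP.

Start of the stretch: the things to look at are the two gaps between the partners, the carbon-carbon one and the nitrogen-carbon one. In the calculation, 1% into the stretch of the path in which the bonds change, the electronic energy at B3LYP-D3(BJ)/def2-SVP in the gas phase stands at 10.1 kcal/mol above the complex of the two partners; C1-C4 is 2.57 Å long (bond order 0.07), N2-C6 is 2.89 Å long (0.03).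

Next, the top of the path. The climb comes out as a barrier of 14.1 kcal/mol in electronic energy above the complex of the two partners at B3LYP-D3(BJ)/def2-SVP in the gas phase. On the same geometries, the single-point check has a barrier of 15.2 kcal/mol in electronic energy above the complex of the two partners at ωB97M-V/def2-TZVP//B3LYP-D3(BJ)/def2-SVP in the gas phase. As for its place, the transition state comes at 22% of the stretch of the path in which the bonds change.

Past the top, keep watching the same two contacts and compare each with what a finished single bond looks like in the ring. At the middle of the stretch the computed path has this state: 50% into the stretch of the path in which the bonds change, the electronic energy at B3LYP-D3(BJ)/def2-SVP in the gas phase stands at 0.4 kcal/mol below the complex of the two partners; C1-C4 is 1.70 Å long (bond order 0.82), N2-C6 is 2.46 Å long (0.35).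

That leaves the question of sequence between the two new bonds, and for this pair along the path N2-C6 lags behind C1-C4.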